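`C[B-:5](C)([CH2:8][CH:3]=[CH2:1])[N+:2](C)=[CH2:6]`

The bond to be made is C1-C6 and the bond to be broken is C8-B5, as drawn in `C[B-:5](C)([CH2:8][CH:3]=[CH2:1])[N+:2](C)=[CH2:6]>>C[B:5](C)[N:2](C)[CH2:6][CH2:1][CH:3]=[CH2:8]`. The step drawn here, read from left to right, is a transfer of the allyl group from boron to the imine carbon within the adduct of an allylborane with an imine, over a ring of six, giving an aminoborane. The reactant carries a formal negative charge on the four-coordinate B5 and a formal positive charge on N2, and these two atoms are directly bonded. Besides N2, B5 holds two methyl groups and the allyl chain through its methylene carbon C8. N2 also bears a methyl group and is doubly bonded to C6, a methylene carbon. C1 is the terminal methylene of the allyl chain and is doubly bonded to C3. N2-C6 drops to a single bond, C1-C3 drops to a single bond, and C3-C8 rises to a double bond. The product has no formal charges: B5 holds three substituents, N2 holds three, and the butenyl chain on N2 runs from C6 through C1 to a terminal methylene, C8. Each barrier stands above the reactant at its lowest located minimum; all barriers rest on electronic energies from B3LYP-D3(BJ)/def2-SVP; the geometries are those optimised in the gas phase, and a solvent model enters by single-point energies on them. This step's numbers are for its boat transition state. For this step a barrier of 8.4 kcal/mol in the gas phase stands beside one of 9.5 kcal/mol in a conductor-like polarizable continuum model of toluene; the shift with the change of medium is +1.1 kcal/mol. Among the steps counted for the class, 81 in all, the median of the shifts is +1.2 kcal/mol, and +0.5 kcal/mol to +1.8 kcal/mol is the span of eight in ten; this step, itself counted, lies within that span. As for a further step of this class, the barrier in the conductor-like model of toluene is estimated as the one in the gas phase plus 1.2 kcal/mol; that estimate has a margin of 0.7 kcal/mol (so far does the span reach from its median); the margin speaks of the shift alone and leaves open whether the continuum model is right; more than half of the median shift is margin here (0.7 kcal/mol of 1.2 kcal/mol): the direction carries to a further step, the size much less so. With this step's own numbers the rule reads 8.4 kcal/mol plus 1.2 kcal/mol, or 9.6 kcal/mol, while the conductor-like model of toluene gives 9.5 kcal/mol, and that leaves 0.1 kcal/mol, inside the margin; with nothing added the gap would be 1.1 kcal/mol.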